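`COc1ccccc1[C:9](=[O:3])[CH2:8][B:6](C)C`

B6-O3 has to form. B6-C8 has to break. The reaction as drawn is `COc1ccccc1[C:9](=[O:3])[CH2:8][B:6](C)C>>COc1ccccc1[C:9]([O:3][B:6](C)C)=[CH2:8]`. The step drawn here, read from left to right, is a 1,3-shift of boron from carbon to oxygen in an alpha-boryl ketone.

Notes to self, reactant first. It is an aryl ketone. C9 is the carbonyl carbon, double-bonded to O3, and its two carbon neighbours are C8 and a benzene ring. That ring has six carbons, and the ring carbon next to the one holding C9 carries a methoxy group. C8 is a methylene carbon: two hydrogens, plus C9 and B6. B6 carries C8 and two methyl groups, three carbons in all, and nothing else. O3 is bonded to C9 alone. No formal charge stands anywhere in the drawing, on either side, and the two sides are isomers: the same atoms, one molecule in and one molecule out.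

Four bonds change, all among the four atoms O3, C9, C8 and B6. B6-C8 breaks. B6-O3 forms, between two atoms that share no bond in the reactant. C8-C9 rises to a double bond. C9-O3 drops to a single bond. The methyl groups on B6, the hydrogens on C8, the benzene ring and the methoxy group take no part in these changes: each stays bonded as it was.

What is new in the product `[CH2:8]=[C:9]([O:3][B:6](C)C)c1ccccc1OC`: O3 now bridges C9 and B6, B6 carries that oxygen and its two methyl groups, and C8 is a terminal methylene, double-bonded to C9, which still holds the ring.

Both barriers count from the reactant at its lowest located minimum, at B3LYP-D3(BJ)/def2-SVP in the gas phase, with geometries and harmonic frequencies of that level; in this class one molecule passes through the saddle point. The energy that vibrations keep at absolute zero, the zero-point energy, differs between starting point and saddle point: that difference is added. The barrier goes from 13.0 kcal/mol in electronic energy to 12.1 kcal/mol with zero-point energy: by -0.9 kcal/mol. In the 59 reactions counted for this class the median correction is -0.8 kcal/mol, four in five from -2.0 kcal/mol to -0.1 kcal/mol. A margin of 1.2 kcal/mol around the electronic barrier less 0.8 kcal/mol took in at least four in five of these reactions: keep it for a further reaction. What the median correction gives here, 12.2 kcal/mol, misses the computed 12.1 kcal/mol by 0.1 kcal/mol: inside the margin.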